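Take `COC(=O)[CH:2]=[N+:3]=[N-:8].FC(F)(F)[N:4]=[CH2:9]>>COC(=O)[C@H:2]1[N:3]=[N:8][N:4](C(F)(F)F)[CH2:9]1` and ask which bonds have to be made: C2-C9 and N8-N4, two new bonds. As drawn, from left to right, this step is a 1,3-dipolar cycloaddition of a diazo compound to an imine. And which bonds break outright? None: C2-N3 drops to a single bond, and C9-N4 drops to a single bond.

What are you starting from? On the left stands `COC(=O)[CH:2]=[N+:3]=[N-:8]`, a diazo compound whose chain runs C2, N3, N8, with N3 formally positive and N8 formally negative. C2 carries one hydrogen and the methyl ester group. Its partner, `[CH2:9]=[N:4]C(F)(F)F`, is an imine: C9 is a methylene end, and N4 bears the trifluoromethyl group.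

What do you get on the right? You get `COC(=O)[C@@H:2]1[CH2:9][N:4](C(F)(F)F)[N:8]=[N:3]1`, one neutral molecule with a five-membered ring of two carbons and three nitrogens. Walk round it and you meet C2, N3, N8, N4 and C9, and then C2 again. On this side C2 is a stereocentre, bonded to N3, C9, the ester carbon and its hydrogen. N4 is bonded to N8, C9 and the carbon of the trifluoromethyl group. C9 has C2, N4 and two hydrogens as its neighbours. The formal charges on N3 and N8 are gone.

The energies are electronic, in the gas phase; a reaction energy is the difference between the separate, relaxed molecules of the two sides; the two levels differ in how the energy is computed, not in the structures: the geometries are those of B3LYP-D3(BJ)/def2-SVP. This step's reaction energy reads -17.8 kcal/mol at M06-2X/def2-TZVP and -21.4 kcal/mol at ωB97M-V/def2-TZVP, a shift of -3.6 kcal/mol. In this class, with 68 steps counted, the median shift is -3.7 kcal/mol, with eight of ten between -4.2 kcal/mol and -2.9 kcal/mol; this step, one of those counted, lies inside that span. Given a further step of the class, the estimate of the reaction energy at ωB97M-V/def2-TZVP is the value at M06-2X/def2-TZVP less 3.7 kcal/mol, usually to within 0.8 kcal/mol, as far as that span reaches from the median; what the margin covers is the shift's spread among the counted steps, not the error of either level. On this step: -17.8 kcal/mol less 3.7 kcal/mol gives -21.5 kcal/mol, where ωB97M-V/def2-TZVP gives -21.4 kcal/mol; the two values lie 0.1 kcal/mol apart, inside the margin.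

How often such an estimate holds was counted on some computed cases of the class; for further cases it may hold less often.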